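`C[CH:4]([CH3:3])[S@+:8](C)[CH-:2]c1c(F)c(F)c(F)c(F)c1F`

A: Start with what is drawn. C2 carries the formal minus charge and a pentafluorophenyl ring. It is bonded to S8, which has the formal plus charge. S8 also bears a methyl group and an isopropyl group, attached through C4. C3 is one methyl end of that isopropyl group, and H3 sits on C3.

B: And the change as drawn?

A: The reaction is `C[CH:4]([CH3:3])[S@+:8](C)[CH-:2]c1c(F)c(F)c(F)c(F)c1F>>C[CH:4]=[CH2:3].C[S:8][CH2:2]c1c(F)c(F)c(F)c(F)c1F`. H3-C2 forms, H3-C3 breaks and C4-S8 breaks, while C3-C4 rises to a double bond.

A: The step drawn here, read from left to right, is an alpha',beta elimination of a free sulfonium ylide over five centres, the ylide carbon taking the beta hydrogen, giving an alkene and a sulfide.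

B: What would one expect from the structures alone?

A: The forecaster reasoned that the pentafluorophenyl ring would delocalize the charge on C2 and leave a comparatively weak internal base. That should raise the barrier. The forecaster thought that a secondary carbon leaving sulfur and a methyl group on the new alkene would ease the departure. The cyclic arrangement was thought to add to the cost. For the reaction energy, the forecaster reasoned that a charge-separated zwitterion would turn into two neutral molecules. It judged that a strong carbon-hydrogen bond and a carbon-carbon pi bond would be gained in the exchange. It concluded that the step should be clearly downhill.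

B: How high is the barrier, then?

A: Unless something else is named, an energy here is an electronic energy at ωB97M-V/def2-TZVP on geometries from B3LYP-D3(BJ)/def2-SVP in the gas phase and a barrier is counted from the reactant at its lowest located minimum. The calculation gives a barrier of 23.8 kcal/mol at ωB97M-V/def2-TZVP//B3LYP-D3(BJ)/def2-SVP in the gas phase, in electronic energy, above the reactant at its lowest located minimum. The blind forecast of 27.0 kcal/mol for the barrier in electronic energy above the reactant at its lowest located minimum at ωB97M-V/def2-TZVP//B3LYP-D3(BJ)/def2-SVP in the gas phase was 3.2 kcal/mol too high.

B: Is there a second starting point for the count?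

A: The end of the path is one, and from there the calculation has a barrier of 23.8 kcal/mol at ωB97M-V/def2-TZVP//B3LYP-D3(BJ)/def2-SVP in the gas phase, in electronic energy, above the minimum at the reactant end of the path.

B: What happens on the same geometries with other methods?

A: With the saddle point and the minima on both sides kept as optimised at B3LYP-D3(BJ)/def2-SVP, the barrier in electronic energy above the reactant at its lowest located minimum in the gas phase comes to 13.1 kcal/mol at B3LYP-D3(BJ)/def2-SVP, 13.7 kcal/mol at B3LYP/6-31G(d), 18.7 kcal/mol at ωB97X-D/def2-SVP, 23.1 kcal/mol at ωB97X-D/def2-TZVP and 23.8 kcal/mol at ωB97M-V/def2-TZVP.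

B: And measured against the level of the geometries?

A: With B3LYP-D3(BJ)/def2-SVP as the reference, B3LYP/6-31G(d)//B3LYP-D3(BJ)/def2-SVP moves the barrier, counted from the reactant at its lowest located minimum, by no more than 0.6 kcal/mol, in electronic energy in the gas phase: the two values count as about the same. Next, with B3LYP-D3(BJ)/def2-SVP as the reference, ωB97X-D/def2-SVP//B3LYP-D3(BJ)/def2-SVP gives a barrier, counted from the reactant at its lowest located minimum, that is 5.6 kcal/mol higher, in electronic energy in the gas phase. Then, with B3LYP-D3(BJ)/def2-SVP as the reference, ωB97X-D/def2-TZVP//B3LYP-D3(BJ)/def2-SVP gives a barrier, counted from the reactant at its lowest located minimum, that is 10.0 kcal/mol higher, in electronic energy in the gas phase.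

B: What does a continuum medium do?

A: The barrier, counted from the reactant at its lowest located minimum, rises by 3.1 kcal/mol on the way from the gas phase into a conductor-like polarizable continuum model of acetonitrile, at B3LYP-D3(BJ)/def2-SVP, in electronic energy, and the barrier, counted from the reactant at its lowest located minimum, rises by 3.0 kcal/mol on the way from the gas phase into the SMD (solvation model based on density) continuum model of acetonitrile, at B3LYP-D3(BJ)/def2-SVP, in electronic energy. Then, the barrier, counted from the reactant at its lowest located minimum, rises by 1.6 kcal/mol on the way from the gas phase into a conductor-like polarizable continuum model of toluene, at B3LYP-D3(BJ)/def2-SVP, in electronic energy, and the barrier, counted from the reactant at its lowest located minimum, rises by 1.3 kcal/mol on the way from the gas phase into the SMD (solvation model based on density) continuum model of toluene, at B3LYP-D3(BJ)/def2-SVP, in electronic energy.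

B: Where does the step lead?

A: The step has a reaction energy of -21.4 kcal/mol at ωB97M-V/def2-TZVP//B3LYP-D3(BJ)/def2-SVP in the gas phase, in electronic energy, between the minima at the two ends of the path. The geometry's own method gives a reaction energy of -23.4 kcal/mol at B3LYP-D3(BJ)/def2-SVP in the gas phase, in electronic energy, between the minima at the two ends of the path. The separated products show a reaction energy of -18.9 kcal/mol at ωB97M-V/def2-TZVP//B3LYP-D3(BJ)/def2-SVP in the gas phase, in electronic energy, between the separate, relaxed molecules of the two sides. The blind forecast of -26.0 kcal/mol for the reaction energy in electronic energy between the separate, relaxed molecules of the two sides at ωB97M-V/def2-TZVP//B3LYP-D3(BJ)/def2-SVP in the gas phase was 7.1 kcal/mol too low.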